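Question: which bonds change in the step `C[CH2:9][NH:1][CH:7](O)[CH3:4]>>C/[CH:9]=[NH+:1]\[CH-:7]O.[CH4:4]`, and how high is its barrier?

The reactant `C[CH2:9][NH:1][CH:7]([CH3:4])O` is an open-chain secondary amine whose nitrogen, N1, carries one hydrogen and links two carbons. On one side stands C9, a methylene carbon that bears a methyl group and two hydrogens, one of them H9. On the other side stands C7, which bears a hydroxyl group, one hydrogen and the methyl carbon C4. The hydroxyl group and N1 therefore share one carbon, and C7 is the branching point of the molecule. C4 and C9 are three bonds apart, along the chain through C7 and N1.

Its class: steps of two public data sets, computed anew, in which bonds between the same elements form, break and change their order in the same pattern.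

Two bonds break and one forms. The C7-C4 bond breaks, which takes the methyl group off C7. The C9-H9 bond breaks on the far side of N1. C4-H9 forms between these two departing atoms, and C4, with its three hydrogens and the former H9, is the methane `[CH4:4]`. At the saddle point the reacting atoms form a ring of five atoms: C9, N1, C7, C4 and H9. The other product is `C/[CH:9]=[NH+:1]\[CH-:7]O`, in which C9-N1 rises to a double bond. N1 now bears a formal positive charge and C7 a formal negative charge, and C7 still holds its hydroxyl group and its hydrogen. The C7-N1 bond is drawn as a single bond on both sides of the reaction.

Both barriers are electronic energies in the gas phase, counted from the minimum at the reactant end of the path, on geometries from B3LYP-D3(BJ)/def2-SVP. From B3LYP/def2-SVP to B3LYP-D3(BJ)/def2-SVP this step's barrier goes from 74.8 kcal/mol to 74.3 kcal/mol: by -0.5 kcal/mol. The 79 steps of its class computed alike show -0.2 kcal/mol in the median for that change, eight of ten between -0.6 kcal/mol and +0.7 kcal/mol: this step lies inside that span. The class's median move, -0.2 kcal/mol, is small: what counts on a next step of this class computed alike is the allowance: the barrier at B3LYP/def2-SVP with the median added came within 0.9 kcal/mol of the barrier at B3LYP-D3(BJ)/def2-SVP in eight of ten or more of these steps. For this step the sum is 74.6 kcal/mol and the barrier at B3LYP-D3(BJ)/def2-SVP 74.3 kcal/mol: 0.3 kcal/mol apart, within the allowance; taken as it is, the barrier at B3LYP/def2-SVP misses that at B3LYP-D3(BJ)/def2-SVP by 0.5 kcal/mol; this step is one of the 79 steps counted. With the geometries unchanged, a better level, ωB97M-V/def2-TZVP, gives this step a barrier of 82.6 kcal/mol.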